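What did the forecaster have in front of it? The drawn structures, the bonds that change, and nothing computed. The reactant is `[H]/N=C/C(=C)C(C)=O`, labelled `[H]/N=[CH:2]/[C:6](=C)[C:4](C)=O`. It falls apart into `C[CH:4]=O` and `C=[C:6]=[C:2]=N`. H2 leaves the imine carbon C2, so C2-H2 breaks. H2 ends on the carbonyl carbon C4, so C4-H2 forms. C4 then parts from the alkene carbon C6, so C4-C6 breaks. C2, C6, C4 and H2 close a ring of four atoms at the transition state. No length, no energy and no charge was on view.

The forecaster reasoned that a hydrogen passing between two carbons kept apart by C6 would have a poor route. It expected a high barrier for such a four-centred shift. The forecaster judged the cumulated chain of the second fragment to be costly to build, and it thought that the step would therefore cost much energy overall. From that it inferred that the transition state should lie late, with H2 expected to be largely handed over. The forecaster pictured C2-H2 stretched beyond a normal bond, while it thought that C4-H2 would already be short.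

Where is H2 at the saddle point? That question needs two distances. On the side of C4, the optimised structure has a C4-H2 distance of 1.29 Å at the transition state. The forecast of 1.32 Å for C4-H2 was 0.03 Å too long, which counts as a hit. How much of the old bond is left? The starting geometry has a C2-H2 distance of 1.10 Å at the reactant end of the path. At the top of the path stands a C2-H2 distance of 1.89 Å at the transition state. On this second distance, the forecast of 1.48 Å for C2-H2 was 0.41 Å too short.

What about the carbon-carbon bond that has to go? Here the geometries show a C4-C6 distance of 1.51 Å at the reactant end of the path and then a C4-C6 distance of 1.56 Å at the transition state.

Lengths alone do not say how far each bond has come, and a measure has to be named: by bond order is meant the Wiberg bond order in the IAO basis, by charge the IAO charge, at B3LYP-D3(BJ)/def2-SVP. On that measure, C2-H2 stands at 82% of its change in bond order at the transition state, and C4-H2 stands at 67% of its change in bond order. For the third bond, C4-C6 stands at 15% of its change in bond order. The three forming and breaking bonds have made 55% of their change in bond order on average. Where on the path does that place the saddle point? The blind forecast that the transition state would be late does not hold: this is a central transition state.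

How high is the climb? A convention comes before any energy: the level is ωB97M-V/def2-TZVP//B3LYP-D3(BJ)/def2-SVP in the gas phase and the energies are given in electronic energy, unless something else is named; a barrier is counted from the minimum at the reactant end of the path. The calculation finds a barrier in electronic energy above the minimum at the reactant end of the path at ωB97M-V/def2-TZVP//B3LYP-D3(BJ)/def2-SVP in the gas phase that comes to 87.9 kcal/mol. Against that number, the blind forecast of 72.0 kcal/mol for the barrier in electronic energy above the minimum at the reactant end of the path at ωB97M-V/def2-TZVP//B3LYP-D3(BJ)/def2-SVP in the gas phase was 15.9 kcal/mol too low.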